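A: The forecaster could see the structures, the bonds that change, the level and the medium, and it saw no number from the calculation. The step it was given is `C1CC1/[CH:1]=[CH:5]/[CH:9]=[CH:6]/COC[CH:7]=[CH2:3]>>C1CC1[C@@H:1]1[CH2:3][C@H:7]2COC[C@@H:6]2[CH:9]=[CH:5]1`.

B: What can be read off the drawing?

A: The step drawn here, read from left to right, is an intramolecular Diels-Alder reaction. C1 carries the cyclopropyl group. C1 and C5 share one double bond of the diene, and C9 and C6 share the other. C7 and C3 share the terminal double bond of the dienophile. C6 reaches C7 through a tether of a methylene group, the ether oxygen and a second methylene group.

B: Which bonds change?

A: C6-C7 forms and C1-C3 forms. C9-C5 rises to a double bond, while C6-C9, C5-C1 and C7-C3 each drop to a single bond. The product has a six-membered carbon ring fused to a five-membered ring that holds the oxygen.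

B: What did the forecaster make of the barrier?

A: The forecaster reasoned that neither partner was activated. It thought the dienophile was a plain allyl ether and the cyclopropyl group only a mild donor. It judged that the barrier would be that of an essentially unpolarized thermal cycloaddition. It expected some added cost from closing a ring across the tether.

B: And the two new bonds?

A: The forecaster reasoned that the tether would pull C6 and C7 close and keep them there. C6-C7 should therefore be the more advanced bond. It expected C1-C3 to be freer to lag. The forecaster guessed a length for each bond at the saddle point and expected C1-C3 to be the longer one.

B: How did it picture the saddle point as a whole?

A: The forecaster pictured both bonds still beyond their final lengths and the diene only partly rehybridized. It concluded that the transition state would be central.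

B: Then to the calculation. How high is the climb?

A: First the convention: unless something else is named, barriers are counted from the minimum at the reactant end of the path and given in electronic energy with zero-point energy, in the gas phase, at ωB97M-V/def2-TZVP//B3LYP-D3(BJ)/def2-SVP. The calculation gives a barrier of 23.1 kcal/mol above the minimum at the reactant end of the path, in electronic energy with zero-point energy at ωB97M-V/def2-TZVP//B3LYP-D3(BJ)/def2-SVP in the gas phase. The blind forecast of 26.0 kcal/mol for the barrier in electronic energy with zero-point energy above the minimum at the reactant end of the path at ωB97M-V/def2-TZVP//B3LYP-D3(BJ)/def2-SVP in the gas phase proved 2.9 kcal/mol too high.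

B: And between the two ends of the step?

A: The step comes out with a reaction energy that comes to -34.6 kcal/mol between the minima at the two ends of the path, in electronic energy with zero-point energy at ωB97M-V/def2-TZVP//B3LYP-D3(BJ)/def2-SVP in the gas phase.

B: What does the saddle point look like?

A: It has a single imaginary frequency of 463i cm-1, and along the path the bonds change in one stage. The optimised structure has C6-C7 measuring 2.14 Å at the transition state. The forecast of 2.20 Å for C6-C7 proved 0.06 Å too long, which counts as a hit. The second new bond shows C1-C3 measuring 2.32 Å. The forecast of 2.35 Å for C1-C3 proved 0.03 Å too long, which counts as a hit. C1-C3 at the transition state, 2.32 Å, is longer than C6-C7, 2.14 Å. For scale, the path ends with C6-C7 measuring 1.53 Å at the product end of the path and C1-C3 measuring 1.55 Å.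

B: Do the charges on the reacting carbons tell us anything?

A: The charges are IAO charges and the bond orders are of Wiberg's kind, in the IAO basis, at B3LYP-D3(BJ)/def2-SVP. C6 carries a charge of -0.16 e on C6 at the reactant end of the path and a charge of -0.12 e on C6 at the transition state. C3 carries a charge of -0.30 e on C3 at the reactant end of the path and a charge of -0.30 e on C3 at the transition state.

B: How far have the bonds come?

A: Along the diene chain the saddle point holds a C9-C5 bond order of 1.40, a C6-C9 bond order of 1.44 and a C5-C1 bond order of 1.47. The dienophile shows a C7-C3 bond order of 1.50. The new bonds stand at a C6-C7 bond order of 0.38 and a C1-C3 bond order of 0.35. C6-C7 has covered 38% of the way to its product bond order, and C1-C3 has covered 35% of the way to its product bond order. At the transition state, C6-C7 and C1-C3 are about equally far along. On average the two forming bonds stand at 37% of their change in bond order at the transition state. The blind forecast that the transition state would be central does not hold: the saddle point is early.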